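We begin with the groups beside the amide of `C[CH2:1][N:2]([CH2:5]c1ccccc1)[C:6]([CH:3]1CCN(S(=O)(=O)c2cc(OC)c(OC)cc2)CC1)=[O:4]`, case A, where N2 holds an ethyl group through C1 and a benzyl group through C5, and C6 is bonded to C3 of a piperidine ring whose nitrogen carries a dimethoxyphenyl sulfonyl group. Next we draw `c1c(cc(C)c(c1Br)N1CCn2[c:9]([C:8](=[O:10])[N:11]([CH2:7][CH:13]3CC3)[CH2:12]CC)c(nc12)CC)C`, case B, where N11 holds a propyl chain through C12 and a cyclopropylmethyl group through C7, and C8 is bonded to C9 of an imidazole ring fused to a second ring of carbon and nitrogen. Then we put up `n1cnc(cc1NC(NCC)=S)-n1cn[c:16]([CH2:18][N:15]([CH2:14]C#C)[C:19](=[O:17])C)c1`, case C, where N15 holds a propargyl group through C14 and an imidazolylmethyl group through C18, and C19 carries a methyl group beside its oxygen. Each shows a rotation around the carbon-nitrogen bond of a tertiary amide. On each nitrogen the carbon arms differ, which gives us labels to follow around the axis. The source of the structures and energies is a neural network potential named OrbMol v2. We now follow those labels, molecule by molecule, starting with the ethyl and benzyl arms. C1 and C5 of case A trade places: C1 is on the side of O4 in the first minimum, C5 in the second minimum. C6-N2 of case A goes from 1.37 Å in the first minimum to 1.44 Å at the saddle point and to 1.37 Å in the second minimum. C1-N2 of case A turns as well on the way, and C6-C3 of case A turns as well on the way. Now we move to the fused imidazole, where we watch the propyl and cyclopropylmethyl arms. The side of O10 of case B is held by C12 in the first minimum and by C7 in the second minimum. C8-N11 of case B moves from 1.38 Å through 1.44 Å in the transition structure to 1.38 Å. A turn about C7-C13 of case B comes with the motion, and a turn about C8-C9 of case B comes with the motion. On the last drawing we watch the propargyl arm and the imidazolylmethyl arm. C14 and C18 of case C trade places: C14 is on the side of O17 in the first minimum, C18 in the second minimum. C19-N15 of case C moves from 1.37 Å through 1.45 Å at the transition state to 1.37 Å. The group joined through C18-C16 of case C turns as well. OrbMol v2 was trained to match ωB97M-V with def2-TZVPD. Now we ask the question for the whole board: how do the barriers of these molecules rank? The scale is gas-phase electronic energy, from the starting minimum. We write down a climb of 14.1 kcal/mol to the saddle point for case A, and beside it a 9.0 kcal/mol barrier for case B. The last column gets a saddle point 20.9 kcal/mol above the start for case C. A single starting conformer stands behind each barrier. We also note where each motion ends. The second minimum of case A sits 7.3 kcal/mol above the first. The end minus the start of case B comes to 0.0 kcal/mol, and the two count as level. The end minus the start of case C comes to 0.4 kcal/mol, and the two count as level. Each molecule has one located saddle point here, and others may exist. We line the climbs up on the board. The barriers rise in the order case B, case A, case C. We look back at the drawings: C6 carries a ring carbon, C8 an aromatic ring carbon, and C19 a methyl group. These are different molecules, so a gap in barrier need not come from the axis alone.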